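`[H]/N=C(/C)[C:1](=C)/[N+:5](O)=[C-:8]/[H]`

Let's begin with the bonds: C1-C8 forms and C1-N5 breaks. Here is the reaction as drawn, with the reacting atoms labelled: `[H]/N=C(/C)[C:1](=C)/[N+:5](O)=[C-:8]/[H]>>[H]/N=C(/C)[C:1](=C)/[CH:8]=[N:5]/O`.

Read the left side with me. What is N5 bonded to? Three partners: C1, a hydroxyl oxygen and C8, the last through a double bond. N5 carries a formal positive charge. And C8? It bears one hydrogen and a formal negative charge. Now look at C1. It holds a methylene end through a double bond, and it is joined to a carbon that bears a methyl group and a double bond to a nitrogen with its own hydrogen.

Now the right side. C1 keeps the methylene end and that neighbouring carbon, but its third partner has changed: it is now C8 and no longer N5. C8 keeps its hydrogen and is drawn with a double bond to N5, and N5 keeps its hydroxyl group. Both formal charges are gone. So, as drawn, C1 with everything attached to it moves from N5 across to C8, and the two atoms between which it moves stay bonded to each other.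

You now want to follow this along the path, and for that you need the terms. Before any energy appears, take this as the convention: the level is B3LYP-D3(BJ)/def2-SVP in the gas phase and the energies are given in electronic energy, unless something else is named; a barrier is counted from the minimum at the reactant end of the path. For the bonds, the bond orders are of Wiberg's kind, in the IAO basis.

On to the path itself. Look at C1, and at its distances to C8 and to N5. At 25% of the stretch of the path in which the bonds change the electronic energy at B3LYP-D3(BJ)/def2-SVP in the gas phase is 41.2 kcal/mol above the minimum at the reactant end of the path, with C1-C8 at 1.91 Å (bond order 0.31), C1-N5 at 1.54 Å (0.80).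

Where does the transition state lie? The transition state comes at 33% of the stretch of the path in which the bonds change.

What kind of transition state is that? Judged by how far the bond changes have come, the transition state is early.

How high does it stand? The climb comes out as a barrier of 43.2 kcal/mol in electronic energy above the minimum at the reactant end of the path at B3LYP-D3(BJ)/def2-SVP in the gas phase. A second level gives a barrier of 43.2 kcal/mol in electronic energy above the minimum at the reactant end of the path at ωB97M-V/def2-TZVP//B3LYP-D3(BJ)/def2-SVP in the gas phase.

Beyond the saddle point, stay with C1 and its two distances, to C8 and to N5. At 98% of the stretch of the path in which the bonds change the electronic energy at B3LYP-D3(BJ)/def2-SVP in the gas phase is 3.0 kcal/mol below the minimum at the reactant end of the path, with C1-C8 at 1.49 Å (bond order 1.00), C1-N5 at 2.13 Å (0.06). At 98% of that stretch the path is not yet at its end: the energy there lies 43.8 kcal/mol above the minimum at the product end of the path. For the step as a whole, the calculation gives a -46.8 kcal/mol reaction energy in electronic energy between the minima at the two ends of the path at B3LYP-D3(BJ)/def2-SVP in the gas phase.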